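Exam question: what happens to the bonds and to the energy when the diazo compound `CC=[N+]=[N-]` and the thiocarbonyl compound `CCC=S` combine into one ring?

The reaction as drawn is `C[CH:7]=[N+:2]=[N-:4].CC[CH:9]=[S:8]>>CC[C@@H:9]1[N:4]=[N:2][C@@H:7](C)[S:8]1`. As drawn, from left to right, this step is a 1,3-dipolar cycloaddition of a diazo compound to a thiocarbonyl group.

At the reactant end of the path the two partners are the molecules drawn on the left. In the diazo compound, C7 carries a methyl group and one hydrogen and is joined by a double bond to N2. N2 bears the formal positive charge and is joined by a double bond to the terminal N4, which bears the formal negative charge. This gives a chain of three atoms with a carbon at one end and a nitrogen at the other. In the thiocarbonyl compound, C9 carries an ethyl group and one hydrogen and is joined by a double bond to S8.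

On the right of the arrow stands one ring of five atoms, in the order S8, C7, N2, N4, C9 and back to S8. The methyl group sits on C7 and the ethyl group on C9, and both of these ring carbons are stereocentres as drawn. Two bonds form: C7-S8 joins the carbon end of the chain to the sulfur, and N4-C9 joins the nitrogen end to the thiocarbonyl carbon. C7-N2 drops to a single bond, and S8-C9 drops to a single bond. What remains open is the position of the transition state, the height of the barrier and the order of the bond changes.

The level is B3LYP-D3(BJ)/def2-SVP in the gas phase and the energies are given in electronic energy, unless something else is named; a barrier is counted from the complex of the two partners. Bond orders are Wiberg bond orders in the IAO basis and charges are IAO charges.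

In the calculation, the pairs of atoms to watch are those of C7-S8 and N4-C9: 3% into the stretch of the path in which the bonds change, the electronic energy at B3LYP-D3(BJ)/def2-SVP in the gas phase stands at 1.3 kcal/mol above the complex of the two partners; C7-S8 is 2.83 Å long (bond order 0.09), N4-C9 is 2.66 Å long (0.10).

Where does the transition state lie? The transition state comes at 37% of the stretch of the path in which the bonds change. How high does it stand? The calculation gives a barrier of 4.3 kcal/mol in electronic energy above the complex of the two partners at B3LYP-D3(BJ)/def2-SVP in the gas phase. Beside it stands a barrier of 5.0 kcal/mol in electronic energy above the complex of the two partners at ωB97M-V/def2-TZVP//B3LYP-D3(BJ)/def2-SVP in the gas phase.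

Is this transition state early or late by the progress of its bonds? Judged by how far the bond changes have come at the transition state, 27% on average (under 40% early, over 60% late), the transition state is early; the per cent of the stretch says where it lies on the way, which is another measure. Which of the two new bonds has come further at that point? C7-S8 and N4-C9 are about equally far along at the transition state.

Do C7-S8 and N4-C9 change together or one after the other? Along the path C7-S8 and N4-C9 change together. Along the path the bonds change in one stage. At what point of the stretch does each new bond reach the midpoint of its change? C7-S8 reaches half of its change at 54% of the stretch of the path in which the bonds change, and N4-C9 reaches half of its change at 56% of that stretch.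

Turn again to C7-S8 and N4-C9: 96% into the stretch of the path in which the bonds change, the electronic energy at B3LYP-D3(BJ)/def2-SVP in the gas phase stands at 23.8 kcal/mol below the complex of the two partners; C7-S8 is 1.99 Å long (bond order 0.89), N4-C9 is 1.58 Å long (0.92).

The point at 96% of that stretch is not the path's end: its energy stands 4.8 kcal/mol above the minimum at the product end of the path. The step has a -28.6 kcal/mol reaction energy in electronic energy between the minima at the two ends of the path at B3LYP-D3(BJ)/def2-SVP in the gas phase. For steps of this kind the more reliable ωB97M-V/def2-TZVP puts the reaction energy about 8 kcal/mol lower than B3LYP-D3(BJ)/def2-SVP does, which would make it about -37 kcal/mol for this step.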